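In `CC(C)/[CH:9]=[S+:2]/[O-:4].c1coc([CH:5]=[CH2:8])n1>>CC(C)[C@H:9]1[S:2][O:4][CH2:8][C@H:5]1c1ncco1`, C9-C5 and O4-C8 have to be made, but which other bonds change, and what does each molecule bring to them?

The step drawn here, read from left to right, is a 1,3-dipolar cycloaddition of a sulfine (a thiocarbonyl oxide) to an alkene. This sulfine has two forms, and this step starts from the one with the larger group on carbon across from the oxygen; its barrier and reaction energy count from that form alone.

Take the sulfine `CC(C)/[CH:9]=[S+:2]/[O-:4]` to start with. Its carbon C9 carries one hydrogen and an isopropyl group and is double-bonded to S2. S2 bears a formal positive charge and is joined to O4, which bears a formal negative charge. The alkene `[CH2:8]=[CH:5]c1ncco1` has a methylene end, C8, double-bonded to C5. C5 carries one hydrogen and an oxazole ring, attached through the ring carbon that lies between the ring oxygen and the ring nitrogen.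

C9-C5 is a new bond between the two carbon ends, and O4-C8 is a new bond between the sulfine oxygen and the methylene end. C9-S2 drops to a single bond, and C5-C8 drops to a single bond. The product `CC(C)[C@H:9]1[S:2][O:4][CH2:8][C@H:5]1c1ncco1` has a new saturated ring of five atoms. In it S2 and O4 carry no formal charge, C9 bears the isopropyl group and C5 bears the oxazole ring, each a stereocentre as drawn.

B3LYP-D3(BJ)/def2-SVP, gas phase, for energies, geometries and harmonic frequencies alike; in this class two molecules meet at the saddle point, and both barriers count from the separated molecules. A barrier with zero-point energy is the electronic barrier plus the change in the energy that vibrations retain at absolute zero. A correction of +1.5 kcal/mol leads from this step's barrier of 5.2 kcal/mol in electronic energy to 6.7 kcal/mol with zero-point energy. Among 491 steps of this class the correction runs from +1.3 kcal/mol to +1.8 kcal/mol in four cases of five, with +1.5 kcal/mol as its median; the step told here lies inside that range. On a further step of the class add 1.5 kcal/mol to the electronic barrier and keep a margin of 0.3 kcal/mol: that held in at least four of five counted steps. For this step the sum is 6.7 kcal/mol, the computed barrier 6.7 kcal/mol: a gap of 0.0 kcal/mol, inside the margin. A basis as small as def2-SVP describes oxidised sulfur poorly. With the geometries unchanged, a better level, ωB97M-V/def2-TZVP, gives this step an electronic barrier of 17.0 kcal/mol.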